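Let us read the drawing first. The reactant is `O=Cc1cnc[nH]1`, with labels `O=Cc1[nH]c[n:6][cH:1]1`. You see a five-membered ring holding two nitrogens. One of them already carries a hydrogen; the other, N6, carries none. C1 is a ring carbon bonded directly to N6, and it bears H1. On its other side C1 is joined to the ring carbon that holds the formyl group. The product is `O=Cc1[nH][cH+][nH:6][c-:1]1`: both nitrogens now bear a hydrogen, the carbon between them is drawn with a positive charge, and C1 is drawn with a negative charge.

Which bonds change? Two of them. C1-H1 breaks, and N6-H1 forms. C1 and N6 are neighbours, so the hydrogen moves from one atom to the adjacent one, and the reacting atoms C1, H1 and N6 make a ring of three atoms at the transition state. Nothing else takes part.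

What would you expect from the drawing alone? The forecaster reasoned that a hydrogen crossing between two adjacent ring atoms would have only weak, bent overlap with both partners, so it expected a costly passage. The forecaster thought the formyl group next to C1 could take up some of the developing negative charge, and it expected this help to be limited. The forecaster judged the rearrangement to be strongly uphill, since charge separation would be created. For an uphill step the forecaster expected a late transition state, and it expected C1-H1 to give way before N6-H1 is established. The forecaster pictured a single passage that would have no intermediate.

Now walk along the path with me. Two conventions come in here: charges are IAO charges and bond orders are Wiberg bond orders in the IAO basis, and energies are given in electronic energy at B3LYP-D3(BJ)/def2-SVP in the gas phase, unless something else is named, and a barrier is counted from the minimum at the reactant end of the path.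

Where does H1 stand on the way up between its two partners? Look at both distances to the hydrogen: 28% into the stretch of the path in which the bonds change, the electronic energy at B3LYP-D3(BJ)/def2-SVP in the gas phase stands at 75.4 kcal/mol above the minimum at the reactant end of the path; N6-H1 is 1.37 Å long (bond order 0.18), C1-H1 is 1.21 Å long (0.71).

Next, keep your eye on the same two bonds and go on to the top of the profile. There, 54% into that stretch the energy stands at 86.5 kcal/mol; N6-H1 is 1.18 Å long (bond order 0.48), C1-H1 is 1.36 Å long (0.38).

Where on the path does the top lie? The calculation says that the transition state comes at 54% of the stretch of the path in which the bonds change. On the position: the blind forecast that the transition state would be late does not hold: judged by how far the bond changes have come, the transition state is central.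

How is the change divided between the two bonds? The calculation finds that C1-H1 is half changed at 47% of the stretch of the path in which the bonds change, and that N6-H1 is half changed at 52% of that stretch. On the sequence: the blind forecast that C1-H1 would change before N6-H1 along the path stays open: the calculation does not settle it.

And the shape of the profile? Here the forecast that the path would run in one stage holds: the path has a single stage.

How high is the climb? The calculation gives a barrier of 86.5 kcal/mol in electronic energy above the minimum at the reactant end of the path at B3LYP-D3(BJ)/def2-SVP in the gas phase. With the energy taken again on the same geometries, it gives a barrier of 85.5 kcal/mol in electronic energy above the minimum at the reactant end of the path at ωB97M-V/def2-TZVP//B3LYP-D3(BJ)/def2-SVP in the gas phase. On the height: the blind forecast of 68.0 kcal/mol for the barrier in electronic energy above the minimum at the reactant end of the path at B3LYP-D3(BJ)/def2-SVP in the gas phase came out 18.5 kcal/mol too low.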